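`C/[N+:2]([CH2-:8])=[CH:3]\[C:5](C)=O.C1CC1[C:4]#[CH:7]>>C[N:2]1[CH2:8][CH:7]=[C:4](C2CC2)[C@H:3]1[C:5](C)=O`

`C/[N+:2]([CH2-:8])=[CH:3]\[C:5](C)=O.CO[C:4]#[CH:7]>>CO[C:4]1=[CH:7][CH2:8][N:2](C)[C@@H:3]1[C:5](C)=O`

Taken from left to right as drawn, each of the two reactions is a 1,3-dipolar cycloaddition of an azomethine ylide to an alkyne.

The cyclopropyl member and the methoxy member share one left-hand partner, the azomethine ylide: a methylene end C8 with a formal negative charge, a nitrogen N2 with a formal positive charge and a methyl group, and C3, double-bonded to N2 and carrying an acetyl group through C5. The second molecule on the left is, in each case, a terminal alkyne, with a hydrogen on C7 and a substituent on C4. The right-hand side of each reaction is a single neutral molecule with a five-membered ring that holds one nitrogen. Two bonds stand there that the left-hand side lacks, C3-C4 and C8-C7, and they close the ring. C4-C7, triple on the left, is a double bond on the right, and the carbon-nitrogen double bond of the ylide is a single bond. The two formal charges are gone. The one group that is changed stands on C4: a cyclopropyl group, bound through a ring carbon, in the cyclopropyl member, and a methoxy group, bound through its oxygen, in the methoxy member. On the left-hand side it sits on an alkyne carbon, directly on an atom whose bonds change. On the right-hand side it sits on that same atom, now a ring carbon of the double bond, next to C3.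

Both reaction energies are defined alike: the difference between the separate, relaxed molecules of the two sides, with the left-hand side subtracted; at neither level is a structure relaxed again: reactants and products stand as optimised at B3LYP-D3(BJ)/def2-SVP; two reaction energies within 1.0 kcal/mol of each other are too close to call; otherwise the more negative one is named as the lower; the reaction energies compared are electronic ones, for the gas phase.

For the reaction energy at B3LYP-D3(BJ)/def2-SVP the calculation returns -71.3 kcal/mol for the cyclopropyl member and -79.4 kcal/mol for the methoxy member: the methoxy member is lower in reaction energy by 8.1 kcal/mol.

Taken at ωB97M-V/def2-TZVP, the reaction energy is -75.5 kcal/mol in the cyclopropyl member's case and -83.6 kcal/mol in the methoxy member's: the methoxy member is lower in reaction energy by 8.1 kcal/mol.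

The difference, the methoxy member's reaction energy less the cyclopropyl member's, is what a formal exchange would cost or give: the methoxy member's reaction forwards together with the cyclopropyl member's backwards.

Between B3LYP-D3(BJ)/def2-SVP and ωB97M-V/def2-TZVP the shifts in reaction energy are -4.2 kcal/mol for the cyclopropyl member, -4.2 kcal/mol for the methoxy member; the difference is -8.1 kcal/mol both times: unchanged to the tenth.

From 582 reactions of this class 876 pairs were formed and counted: a pair's difference changes by a median of 0.9 kcal/mol, against 3.6 kcal/mol for a reaction energy alone, both as sizes; in eight pairs out of ten the change is 2.0 kcal/mol or less; ranking is possible at B3LYP-D3(BJ)/def2-SVP for 763 pairs: at ωB97M-V/def2-TZVP the ranking comes out the same in 737, opposite in 1, too close to call in 25; this pair was itself counted for the class.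

Looking ahead to the next pair of this class, take the difference as it stands at B3LYP-D3(BJ)/def2-SVP and use that value at ωB97M-V/def2-TZVP: eight pairs out of ten stay within 2.0 kcal/mol; the lower member stays the lower in 737 of 763 pairs that can be ranked; a difference changes by 0.9 kcal/mol in the median, a reaction energy on its own shifts by 3.6 kcal/mol: at least twice as much; whether either level is right in itself, these counts do not say.

In this pair the difference is the same to the tenth at both settings, within the rule's 2.0 kcal/mol; at B3LYP-D3(BJ)/def2-SVP as at ωB97M-V/def2-TZVP, the lower reaction energy belongs to the methoxy member.

How often such an estimate holds was counted on some computed cases of the class; for further cases it may hold less often.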